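Bonds to make and break in `O=c1o[cH:9][cH:5][cH:1][c:2]1C(F)(F)F.c1coc([C:8]#[CH:7])c1>>O=C1O[C@H:9]2[CH:5]=[CH:1][C@:2]1(C(F)(F)F)[C:8](c1ccco1)=[CH:7]2`: C2-C8 and C9-C7 form, and the list of breaks is empty. As drawn, from left to right, this step is a Diels-Alder reaction of a 2-pyrone with an alkyne.

The pyrone is a six-membered ring of five carbons and one oxygen. Going round from the ring oxygen, the atoms are C9, C5, C1, C2 and then the unlabelled carbonyl carbon, which closes back onto that oxygen. C9, C5 and C1 each carry one hydrogen. C2 carries the trifluoromethyl group and no hydrogen. The alkyne is a furan with an ethynyl group on the ring carbon next to the furan oxygen: C8 is the inner alkyne carbon, bonded to that furan carbon, and C7 is the terminal one, with one hydrogen. The new bonds pair C2 with the furan-bearing C8, and C9 with the hydrogen-bearing C7. C1-C5 rises to a double bond. C2-C1 drops to a single bond. C5-C9 drops to a single bond. C8-C7, a triple bond in the alkyne, is a double bond in the product. In the product, C2 and C9 are bridgeheads joined by three bridges of two atoms each: C1 and C5, C8 and C7, and the carbonyl carbon with the ring oxygen. C2 now carries four carbons: the carbonyl carbon, the trifluoromethyl carbon, C1 and C8. C9 carries the ring oxygen, C5, C7 and its hydrogen.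

All barriers rest on electronic energies from B3LYP-D3(BJ)/def2-SVP; the geometries are those optimised in the gas phase, and a solvent model enters by single-point energies on them; each barrier stands above the separated molecules. From the gas phase to a conductor-like polarizable continuum model of acetonitrile this step's barrier goes from 12.9 kcal/mol to 13.4 kcal/mol, a shift of +0.5 kcal/mol with the change of medium. Across the 389 steps counted in this class, this change of medium moves the barrier by +1.3 kcal/mol in the median; +0.4 kcal/mol to +2.2 kcal/mol covers eight of ten steps; this step belongs to those counted and lies within that span. Should a further step of the class come up, the barrier in the conductor-like model of acetonitrile is estimated as the one in the gas phase plus 1.3 kcal/mol; the margin that goes with the estimate is 0.9 kcal/mol (so far does the span reach from its median); the margin is as wide as the shift scatters in the class and says nothing of a model's accuracy; at 0.9 kcal/mol the margin is over half of the median's 1.3 kcal/mol: the rule says which way the barrier shifts rather than how far. With this step's own numbers the rule reads 12.9 kcal/mol plus 1.3 kcal/mol, or 14.2 kcal/mol; computed in the conductor-like model of acetonitrile, the barrier is 13.4 kcal/mol, so that 0.8 kcal/mol lies between the two, inside the margin; had nothing been added, only 0.5 kcal/mol would lie between the two: this step is served better without the rule. B3LYP-D3(BJ)/def2-SVP puts this step's gas-phase barrier too low: on the same geometries ωB97M-V/def2-TZVP gives 22.8 kcal/mol.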